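`C/[C:2](c1c(F)c(F)c(F)c(F)c1F)=[S+:7]\[O-:3].FC(F)(F)[C:8]#[CH:4]`

The bonds change in a ring of five atoms: C2, S7 and O3 of one molecule, and C8 and C4 of the other. The three-atom unit belongs to `C/[C:2](c1c(F)c(F)c(F)c(F)c1F)=[S+:7]\[O-:3]`, in which C2 is double-bonded to S7 and S7 carries O3. As drawn, S7 has a formal positive charge and O3 a formal negative charge. C2 bears a methyl group and a pentafluorophenyl group; across the carbon-sulfur double bond, the pentafluorophenyl group stands trans to O3 and the methyl group stands cis to it. The two-atom unit belongs to trifluoropropyne, `FC(F)(F)[C:8]#[CH:4]`, whose triple bond joins C8, the carbon bearing the trifluoromethyl group, to C4, the carbon bearing the hydrogen. The two molecules join at both ends of the three-atom unit. At one end, the new bond C2-C8 forms, linking the carbon that carries the methyl and pentafluorophenyl groups to the carbon that carries the trifluoromethyl group. At the other end, the new bond O3-C4 forms and closes the ring. C2-S7 drops to a single bond, and C8-C4 drops to a double bond. The product is `C[C@@:2]1(c2c(F)c(F)c(F)c(F)c2F)[S:7][O:3][CH:4]=[C:8]1C(F)(F)F`, a neutral five-membered ring that runs C2, S7, O3, C4, C8 and back to C2, with no formal charge left on sulfur or oxygen. C2 is now a stereocentre with four different neighbours: the methyl group, the pentafluorophenyl group, S7 and C8. The trifluoromethyl group stays on C8, one end of the ring double bond, and the hydrogen stays on C4, the other end, which is bonded to O3.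

A card of this reaction's class is counted over 33 reactions that we have computed ourselves, each with a path that joins its two ends; each is, as drawn, a 1,3-dipolar cycloaddition of a sulfine (a thiocarbonyl oxide) to an alkyne; all of them are computed here along the path that bonds the substituted carbon of the alkyne to the carbon end of the dipole, and vary in the group trans to the oxygen on the thiocarbonyl S-oxide's methyl-bearing carbon and in the group on the triple bond; this reaction, of which the same holds, is not among them. Energies are electronic energies at ωB97M-V/def2-TZVP//B3LYP-D3(BJ)/def2-SVP in the gas phase; a barrier counts from the separated molecules. The card's barriers have a median of 19.5 kcal/mol, which is the card's estimate for this reaction; eight of ten lie between 17.0 kcal/mol and 23.7 kcal/mol. With each member left out in turn, the median of the others misses its barrier by 1.9 kcal/mol on the mean and comes within two kcal/mol for 64% of them. This reaction's barrier from the calculation itself is 20.2 kcal/mol. That lies inside the span of the card's middle eight tenths. The estimate came out 0.7 kcal/mol too low, a miss smaller than the card's mean error of 1.9 kcal/mol. At the saddle point, for C2-C8 eight of ten of the card's reactions have 2.32 Å to 2.54 Å; their median, the estimate, is 2.41 Å, and the calculation gives 2.38 Å, 0.03 Å from it; for O3-C4 eight of ten of the card's reactions have 1.90 Å to 2.04 Å; their median, the estimate, is 1.97 Å, and the calculation gives 1.99 Å, 0.02 Å from it. C2-C8 is the longer of the two forming bonds in the card's estimate and in the calculation alike. As judged by how far its bonds have changed, the saddle point is early.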